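Two bonds have to be made in `FC(F)(F)[C:3]#[N+:5][O-:6].COC(=O)[CH:4]=[C:1](C)C>>COC(=O)[C@H:4]1[O:6][N:5]=[C:3](C(F)(F)F)[C:1]1(C)C`: C3-C1 and O6-C4. Against them stand two multiple bonds that are given up in part: C3-N5 is drawn triple on the left and double on the right, and C1-C4 drops to a single bond. The step drawn here, read from left to right, is a 1,3-dipolar cycloaddition of a nitrile oxide to an alkene.

In `[O-:6][N+:5]#[C:3]C(F)(F)F` C3 carries the trifluoromethyl group and is triply bonded to N5; N5 bears the formal positive charge and is singly bonded to O6, which bears the formal negative charge. In `COC(=O)[CH:4]=[C:1](C)C` C4 carries a hydrogen and the ester group, and C1 carries two methyl groups. C3 and O6 are the two ends of the three-atom chain, C1 and C4 the two ends of the double bond, so each new bond joins an end of one reactant to an end of the other. The ring of the product `COC(=O)[C@H:4]1[O:6][N:5]=[C:3](C(F)(F)F)[C:1]1(C)C` runs from C4 through O6, N5, C3 and C1 back to C4, five members in all, with the trifluoromethyl group on C3, the two methyl groups on C1 and the ester group on C4. In the optimised transition state the reacting atoms form a ring of five atoms, and the arrangement is s-cis: the non-reacting carbonyl group on C4 has its oxygen on the same side of its bond to C4 as the double bond C1-C4.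

What follows is electronic energy at B3LYP-D3(BJ)/def2-SVP in the gas phase, with each barrier counted from the complex of the two partners, wherever nothing else is named. By bond order is meant the Wiberg bond order in the IAO basis.

The atoms to look at are C3 and C1 in one new bond, O6 and C4 in the other. Once 24% of the stretch of the path in which the bonds change lies behind, the electronic energy at B3LYP-D3(BJ)/def2-SVP in the gas phase has come to 16.1 kcal/mol above the complex of the two partners; C3-C1 measures 2.25 Å (bond order 0.24), O6-C4 measures 2.44 Å (0.15).

Where does the transition state lie? The transition state is reached at 30% of the stretch of the path in which the bonds change. How high does it stand? The calculation gives a 16.6 kcal/mol barrier at B3LYP-D3(BJ)/def2-SVP in the gas phase, in electronic energy, above the complex of the two partners, and beside it stands a 19.7 kcal/mol barrier at ωB97M-V/def2-TZVP//B3LYP-D3(BJ)/def2-SVP in the gas phase, in electronic energy, above the complex of the two partners. How far have the bond changes come at the transition state? Judged by how far the bond changes have come at the transition state, 27% on average (under 40% early, over 60% late), the transition state is early; the per cent of the stretch says where it lies on the way, which is another measure. The path has a single stage.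

Again the bonds to look at are C3-C1 and O6-C4. Once 75% of the stretch of the path in which the bonds change lies behind, the electronic energy at B3LYP-D3(BJ)/def2-SVP in the gas phase has come to 6.8 kcal/mol below the complex of the two partners; C3-C1 measures 1.66 Å (bond order 0.87), O6-C4 measures 1.94 Å (0.64).

The point at 75% of that stretch is not the path's end: its energy stands 27.3 kcal/mol above the minimum at the product end of the path. The step as drawn comes with a -34.1 kcal/mol reaction energy at B3LYP-D3(BJ)/def2-SVP in the gas phase, in electronic energy, between the minima at the two ends of the path. B3LYP-D3(BJ)/def2-SVP puts this step's reaction energy too high: on the same geometries ωB97M-V/def2-TZVP gives -44.8 kcal/mol.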